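`[CH3:6][OH:4].CC(C)[CH:3]=[O:1]>>[CH2:6]=[O:4].CC(C)[CH2:3][OH:1]`

`[CH3:6][OH:4].C1CC1[CH:3]=[O:1]>>[CH2:6]=[O:4].C1CC1[CH2:3][OH:1]`

The two reactions shown share their class: either one, taken from left to right as drawn, is an uncatalysed transfer of two hydrogens from an alcohol to a carbonyl group.

Both the isopropyl member and the cyclopropyl member have the same alcohol on the left-hand side, `[CH3:6][OH:4]`, and the same carbonyl compound on the right-hand side, `[CH2:6]=[O:4]`. Beside that alcohol on the left-hand side stands an aldehyde: `CC(C)[CH:3]=[O:1]` in the isopropyl member, `C1CC1[CH:3]=[O:1]` in the cyclopropyl member. On the right-hand side, the isopropyl member has the alcohol `CC(C)[CH2:3][OH:1]` and the cyclopropyl member the alcohol `C1CC1[CH2:3][OH:1]`. In both reactions, H6-C3 and H4-O1 are new bonds on the right-hand side, while H6-C6 and O4-H4 are lost. C6-O4 rises to a double bond, and C3-O1 drops to a single bond. The one group that is changed is the substituent on C3: isopropyl in one member, cyclopropyl in the other. On each side it sits on C3 itself, an atom whose bonds change; C6 and O4 stand in the other molecule.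

Right-hand side less left-hand side, taken between the separate, relaxed molecules of the two sides: that is either member's reaction energy; gas phase and electronic energy are common to the four reaction energies; at neither level is a structure relaxed again: reactants and products stand as optimised at B3LYP-D3(BJ)/def2-SVP; two reaction energies within 1.0 kcal/mol of each other are too close to call; otherwise the more negative one is named as the lower.

For the reaction energy at B3LYP-D3(BJ)/def2-SVP the calculation returns 5.2 kcal/mol for the isopropyl member and 8.0 kcal/mol for the cyclopropyl member: the isopropyl member is lower in reaction energy by 2.8 kcal/mol.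

At B3LYP-D3(BJ)/def2-TZVP the isopropyl member shows a reaction energy of 6.2 kcal/mol, the cyclopropyl member one of 8.3 kcal/mol: a difference of 2.1 kcal/mol, and the isopropyl member lies lower.

The difference, the cyclopropyl member's reaction energy less the isopropyl member's, is itself a reaction energy: that of a formal exchange, the cyclopropyl member's reaction run forwards and the isopropyl member's run backwards.

The step from B3LYP-D3(BJ)/def2-SVP to B3LYP-D3(BJ)/def2-TZVP changes the reaction energy of the isopropyl member by +1.0 kcal/mol and that of the cyclopropyl member by +0.3 kcal/mol; the difference reads +2.8 kcal/mol at B3LYP-D3(BJ)/def2-SVP and +2.1 kcal/mol at B3LYP-D3(BJ)/def2-TZVP and so changes by 0.7 kcal/mol.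

For 249 pairs from 225 reactions of the class, the median sizes are 1.0 kcal/mol for the shift of a reaction energy and 0.4 kcal/mol for the change of a difference; in eight pairs out of ten the change stays at 0.8 kcal/mol or less; for the 157 pairs that can be ranked at B3LYP-D3(BJ)/def2-SVP, the ranking at B3LYP-D3(BJ)/def2-TZVP is the same in 146, reversed in none and too close to call in 11; that count includes this pair.

In the case of one more pair from this class, estimate the difference at B3LYP-D3(BJ)/def2-TZVP by the one at B3LYP-D3(BJ)/def2-SVP; eight times out of ten the two lie within 0.8 kcal/mol; the lower member stays the lower in 146 of 157 pairs that can be ranked; the 0.4 kcal/mol of a difference compares with 1.0 kcal/mol for a reaction energy on its own: at least double; what is measured is the change of level, not the error of either level.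

For this pair the rule is off by 0.7 kcal/mol, a miss within the 0.8 kcal/mol that covers eight pairs in ten; and the isopropyl member keeps the lower reaction energy from B3LYP-D3(BJ)/def2-SVP to B3LYP-D3(BJ)/def2-TZVP.

How often such an estimate holds was counted on some computed cases of the class; for further cases it may hold less often.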